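`CC(C)O[C@@H]1C[C@H:1]2[N:2]=[N:7][C@:6]1(C)[N:5]=[N:4]2`

The bonds to settle are C6-N5 and N4-C1, and this is the reaction as drawn: `CC(C)O[C@@H]1C[C@H:1]2[N:2]=[N:7][C@:6]1(C)[N:5]=[N:4]2>>CC(C)O[C@@H]1C[CH:1]=[N:2][N:7]=[C:6]1C.[N:4]#[N:5]`. The starting material is `CC(C)O[C@@H]1C[C@H]2N=N[C@]1(C)N=N2`, and it gives `CC1=NN=CC[C@H]1OC(C)C` and `N#N`. As drawn, from left to right, this step is a retro-Diels-Alder loss of dinitrogen from the bicyclic adduct of an azine and an alkene.

I read a drawing like this the way I read any substrate, skeleton and then substituents. The starting material is a bicycle of eight ring atoms, and every ring in it is six-membered. Two bridgehead carbons, C1 and C6, are joined by three links, each of them two atoms long. One link is the nitrogen pair N2 and N7, drawn with a double bond between them, N2 on C1 and N7 on C6. The second link is the nitrogen pair N4 and N5, also drawn with a double bond, N4 on C1 and N5 on C6. The third link is all carbon: a methylene group on C1, and on C6 a ring carbon that bears one hydrogen and an isopropoxy group through its oxygen.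

Now the substituents at the reacting atoms. C1 carries one hydrogen. C6 carries a methyl group and no hydrogen. The two bridgeheads are unlike as drawn: one holds a hydrogen, the other a methyl group. The oxygen stands on the carbon next to C6, and the methylene group lies between that carbon and C1.

Then the changes. C6-N5 breaks and N4-C1 breaks, and the pair N4 and N5 leaves as dinitrogen. N5-N4 rises to the triple bond of that small molecule. No bond forms between atoms that were apart. In the ring that remains, C1-N2 rises to a double bond, C6-N7 rises to a double bond, and N2-N7 drops to a single bond.

The organic product is a single six-membered ring of four carbons and two nitrogens. C1 keeps its hydrogen and C6 keeps its methyl group. The isopropoxy group and the methylene group carry over untouched, and the carbon bearing the oxygen is drawn with the same configuration on both sides. C1 and C6 are drawn as stereocentres in the starting material and as none in the product.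

A bond's progress is the share made of its change in Wiberg bond order from end to end of the path; the energies, electronic, in the gas phase, at B3LYP-D3(BJ)/def2-SVP, count from the minimum at the reactant end of the path. 8.8 kcal/mol is the barrier, -35.4 kcal/mol the reaction energy. At the saddle point C6-N5 measures 1.82 Å (bond order 0.55) and N4-C1 measures 1.79 Å (bond order 0.58). At the saddle point the two breaking bonds have come 41% of their way on the mean; its class, 376 steps computed alike, has a median of 39%, with eight of ten from 36% to 42%: this step lies at the upper edge of that span, within a point of its end. Up to a reaction energy of -35.3 kcal/mol, their median, these steps make up the more downhill half, with saddle points at a median of 38%; the other half at 39%: within a point of each other: in this class the two halves do not part; this step is of the more downhill half. Over 167 classes computed alike the classes' saddle points lie at a median of 26% in the most downhill third of the classes, by their median reaction energies (-107.9 kcal/mol to -35.0 kcal/mol), of 39% in the middle third and of 51% in the third at the uphill end (-7.8 kcal/mol to +38.4 kcal/mol); this step's class, at -35.3 kcal/mol, stands in the first third; for related steps textbooks know this direction, the more downhill the earlier the saddle point, as the Hammond postulate. Eight of ten or more of the steps of this step's class keep within 3 points of its median; allow for as much on a next step of the class.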